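`[H]/N=C1\[C:7](=[NH2+])[C@@:5](C)(O)[N:2]1[CH2-:4]`

One bond has to break: C5-N2, the link between the ring nitrogen and the carbon that carries the methyl and hydroxyl groups. Beside it, C4-N2 rises to a double bond and C7-C5 rises to a double bond, while the double bond from C7 to its exocyclic nitrogen drops to a single bond. No new bond is made between atoms that were apart.

The reactant is `[H]/N=C1\[C:7](=[NH2+])[C@@:5](C)(O)[N:2]1[CH2-:4]`. It holds a four-membered ring. N2 is a ring member and bears an exocyclic methylene carbon, C4, drawn with a negative formal charge. C7 is also a ring member and bears an exocyclic nitrogen drawn with a positive formal charge. C5 lies between N2 and C7 in the ring.

The product is `[H]/N=C(\[C:7](N)=[C:5](/C)O)[N:2]=[CH2:4]`. The ring is gone, and both formal charges are gone with it. N2 and C4 now make up an imine end, while C7 and C5 make up an alkene that carries the amino group on one carbon and the hydroxyl and methyl groups on the other.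

Three questions are open. How high is the climb to the saddle point? Where on the way from ring to open chain does the saddle point lie? Do the bonds change in a single stage or in several?

Two conventions are needed to follow the path. For the energies, what follows is electronic energy at B3LYP-D3(BJ)/def2-SVP in the gas phase wherever nothing else is named, with each barrier counted from the minimum at the reactant end of the path. For the state of a bond, the bond orders are of Wiberg's kind, in the IAO basis.

The thing to watch on the climb is the separation of C5 and N2 and what is left of the bond between them. In the calculation, at 25% of the stretch of the path in which the bonds change the electronic energy at B3LYP-D3(BJ)/def2-SVP in the gas phase is 8.8 kcal/mol above the minimum at the reactant end of the path, with C5-N2 at 1.75 Å (bond order 0.62).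

Where is the top? The computed path places it close by: the transition state lies at 30% of the stretch of the path in which the bonds change. As a verdict on its position, judged by how far the bond changes have come, the transition state is early.

How high is it? The saddle point stands for a barrier of 9.1 kcal/mol in electronic energy above the minimum at the reactant end of the path at B3LYP-D3(BJ)/def2-SVP in the gas phase. A single-point energy on the same geometries yields a barrier of 10.1 kcal/mol in electronic energy above the minimum at the reactant end of the path at ωB97M-V/def2-TZVP//B3LYP-D3(BJ)/def2-SVP in the gas phase.

How do the bond changes share the path? The answer from the bond orders is that along the path the bonds change in one stage. For the breaking bond itself, C5-N2 is half changed at 37% of the stretch of the path in which the bonds change.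

What remains is the product end, where the question is how wide the gap between C5 and N2 has become and where the energy stands relative to the ring. At the end of the computed path, at 100% of the stretch of the path in which the bonds change the electronic energy at B3LYP-D3(BJ)/def2-SVP in the gas phase is 12.0 kcal/mol below the minimum at the reactant end of the path, with C5-N2 at 2.43 Å (bond order 0.05).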